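The forecaster thought first of the amide carbonyl group that the product gains, and it reasoned that an amide would lie far below an imidate in energy. The structures themselves can be read directly. The reactant `[CH2:5]=[CH:2][C@@H:8]([O:4][C:6](=[NH:7])C(F)(F)F)C(C)(C)C` carries a tert-butyl group and a vinyl group on C8, and O4 links C8 to C6. C6 bears the trifluoromethyl group and is double-bonded to N7, which carries one hydrogen. In the product `CC(C)(C)/[CH:8]=[CH:2]/[CH2:5][NH:7][C:6](=[O:4])C(F)(F)F` the tert-butyl group stands on the alkene carbon C8, C5 is a methylene group bonded to N7, and C6 is the carbonyl carbon of the amide. Reaching that product takes six bond changes. N7-C5 forms and O4-C8 breaks. C6-O4 and C8-C2 each rise to a double bond, while N7-C6 and C2-C5 each drop to a single bond. As drawn, from left to right, this step is a [3,3]-sigmatropic rearrangement of an allylic imidate to an amide (the Overman type).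

The forecaster reasoned that the driving force would shift the transition state toward the reactant side. It argued that the tert-butyl group on C8 would stabilise positive charge. It reasoned that the trifluoromethyl group on C6 would pull electron density in the O4-C8 bond toward O4, and that O4 would then be a good leaving group and N7 a modest nucleophile. The forecaster expected the ring to be dissociative in character, with O4-C8 stretched beyond a normal single bond and N7-C5 longer still. The forecaster concluded that these two tendencies would leave the transition state central. The forecaster reasoned from a plain substrate of the same class for the barrier. It argued that the tert-butyl group and the trifluoromethyl group would both weaken the carbon-oxygen bond, and that the barrier should come out somewhat below that of the plain substrate.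

The calculation takes up these items one at a time, beginning with the geometry. At the transition state the reacting atoms O4, C6, N7, C5, C2 and C8 form a ring of six atoms, and the shape of that ring is a chair. Attention goes to the breaking bond O4-C8. The calculation has an O4-C8 distance of 1.45 Å at the reactant end of the path. The saddle point shows an O4-C8 distance of 2.05 Å at the transition state. The forecast of 2.10 Å for O4-C8 came out 0.05 Å too long, which counts as a hit.

The new bond is the other length to follow. The path ends with an N7-C5 distance of 1.45 Å at the product end of the path. The optimised saddle point has an N7-C5 distance of 2.27 Å at the transition state. The forecast of 2.30 Å for N7-C5 came out 0.03 Å too long, which counts as a hit.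

Distances alone leave open how far each bond has come. For that question, the bond orders are of Wiberg's kind, in the IAO basis and the charges are IAO charges, at B3LYP-D3(BJ)/def2-SVP. The two bonds of the ring that form and break stand at a bond order of 0.32 for O4-C8 at the transition state and a bond order of 0.27 for N7-C5. The pair drawn single on the left and double on the right stands at a bond order of 1.38 for C6-O4 and a bond order of 1.37 for C8-C2. The pair drawn double on the left and single on the right stands at a bond order of 1.57 for N7-C6 and a bond order of 1.56 for C2-C5. Two facts describe the course of the path. The path has a single stage, and along the path N7-C5 lags behind O4-C8. O4-C8 stands at 63% of its change in bond order at the transition state, while N7-C5 stands at 27% of its change in bond order. On average the two forming and breaking bonds stand at 45% of their change in bond order, with a synchronicity of 0.60 at the transition state. The blind forecast that the transition state would be central holds: the saddle point is central.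

The energies remain. For what follows, barriers are counted from the reactant at its lowest located minimum; unless something else is named they are given in free energy (harmonic, 1 atm), in the gas phase, at ωB97M-V/def2-TZVP//B3LYP-D3(BJ)/def2-SVP. The two sides of the step stand apart by a -15.3 kcal/mol reaction energy in free energy (harmonic, 1 atm) between the separate, relaxed molecules of the two sides at ωB97M-V/def2-TZVP//B3LYP-D3(BJ)/def2-SVP in the gas phase. Four continuum treatments then give a view of the surroundings. Going from the gas phase to a conductor-like polarizable continuum model of toluene at B3LYP-D3(BJ)/def2-SVP, in electronic energy, lowers the barrier, counted from the reactant at its lowest located minimum, by 1.4 kcal/mol. Alongside it, going from the gas phase to the SMD (solvation model based on density) continuum model of toluene at B3LYP-D3(BJ)/def2-SVP, in electronic energy, lowers the barrier, counted from the reactant at its lowest located minimum, by 1.6 kcal/mol. For the other solvent, going from the gas phase to a conductor-like polarizable continuum model of acetonitrile at B3LYP-D3(BJ)/def2-SVP, in electronic energy, lowers the barrier, counted from the reactant at its lowest located minimum, by 2.7 kcal/mol. Likewise, going from the gas phase to the SMD (solvation model based on density) continuum model of acetonitrile at B3LYP-D3(BJ)/def2-SVP, in electronic energy, lowers the barrier, counted from the reactant at its lowest located minimum, by 3.1 kcal/mol. The barrier itself comes next, across the functionals and basis sets. With the saddle point and the minima on both sides kept as optimised at B3LYP-D3(BJ)/def2-SVP, the barrier in free energy (harmonic, 1 atm) above the reactant at its lowest located minimum in the gas phase comes to 29.5 kcal/mol at B3LYP-D3(BJ)/def2-SVP, 28.2 kcal/mol at B3LYP-D3(BJ)/def2-TZVP, 33.5 kcal/mol at PBE0-D3(BJ)/def2-SVP, 34.1 kcal/mol at ωB97X-D/6-311+G(d,p) and 34.9 kcal/mol at ωB97M-V/def2-TZVP. The blind forecast of 27.0 kcal/mol for the barrier in free energy (harmonic, 1 atm) above the reactant at its lowest located minimum at ωB97M-V/def2-TZVP//B3LYP-D3(BJ)/def2-SVP in the gas phase came out 7.9 kcal/mol too low.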